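One position varies in this series: the substituent on the imide nitrogen, the ring nitrogen that stands between two carbonyl groups. Four groups are tried there: isopropyl in `CC(C)N1C(=O)C=CC1=O`, cyclopropyl in `O=C1C=CC(=O)N1C1CC1`, allyl in `C=CCN1C(=O)C=CC1=O` and (methoxycarbonyl)methyl in `COC(=O)CN1C(=O)C=CC1=O`. Each of these imides meets the same partner, diazomethane, `[CH2:9]=[N+:2]=[N-:3]`, and the isopropyl member can stand for the whole reaction: `[CH2:9]=[N+:2]=[N-:3].CC(C)N1C(=O)[CH:7]=[CH:8]C1=O>>CC(C)N1C(=O)[C@@H:7]2[CH2:9][N:2]=[N:3][C@@H:8]2C1=O`.

All four members share one set of bond changes. The methylene carbon C9 attaches to the ring carbon C7, and C9-C7 forms; the terminal nitrogen N3 attaches to the ring carbon C8, and N3-C8 forms. Two bonds form in the same step, and at the transition state the reacting atoms C9, N2, N3, C8 and C7 make up a ring of five atoms. C7-C8, a double bond as drawn, drops to a single bond, and C9-N2 drops to a single bond as well. The partner enters with a positive charge drawn on N2 and a negative charge drawn on N3, and the product is drawn with neither. In the product, the ring built in this way shares C7-C8 with the imide ring. C7 and C8 each carry one hydrogen on both sides of the equation, and each is bonded to a carbonyl carbon.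

Where does the variation sit? The varied group is bonded to the imide nitrogen, that nitrogen is bonded to the two carbonyl carbons, and each carbonyl carbon is bonded to one of the two ring carbons that react. The group is therefore separated from the reacting atoms by the imide nitrogen and a carbonyl carbon on either side, and none of its atoms belongs to the ring of reacting atoms. No bond within the group changes: the carbon-carbon double bond of the allyl group, for instance, stands on both sides of the equation.

Each of the four groups holds three carbon atoms, and the drawn structures divide them into two pairs by the atom bonded to the imide nitrogen. In the isopropyl and cyclopropyl members, that atom is a carbon bearing one hydrogen and two further carbons; in the cyclopropyl member those two carbons are also bonded to each other, closing a three-membered ring. In the allyl and (methoxycarbonyl)methyl members, that atom is a methylene carbon, which carries a carbon-carbon double bond in the one and the ester group in the other. Oxygen within the group appears in the (methoxycarbonyl)methyl member alone.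

How high is each barrier, and do the two pairs differ? Barriers are counted from the separated molecules; unless something else is named they are given in electronic energy, in the gas phase, at ωB97M-V/def2-TZVP//B3LYP-D3(BJ)/def2-SVP. Computed across the four members, in rising order of the barrier in electronic energy above the separated molecules at ωB97M-V/def2-TZVP//B3LYP-D3(BJ)/def2-SVP in the gas phase: the (methoxycarbonyl)methyl member, 4.5 kcal/mol; the allyl member, 7.7 kcal/mol, and the cyclopropyl member, 8.0 kcal/mol, and the isopropyl member, 8.1 kcal/mol, about the same. The series spans a range of 3.6 kcal/mol between the lowest and the highest value of the barrier in electronic energy above the separated molecules at ωB97M-V/def2-TZVP//B3LYP-D3(BJ)/def2-SVP in the gas phase in the series. Beside it stands a range of 4.0 kcal/mol between the lowest and the highest value of the barrier in electronic energy above the separated molecules at B3LYP-D3(BJ)/def2-SVP in the gas phase in the series.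

Which other quantity changes from member to member? Now the reaction energy. In the calculation, in rising order of the reaction energy in electronic energy between the separate, relaxed molecules of the two sides at ωB97M-V/def2-TZVP//B3LYP-D3(BJ)/def2-SVP in the gas phase: the (methoxycarbonyl)methyl member, -40.3 kcal/mol, and the allyl member, -40.3 kcal/mol, and the cyclopropyl member, -40.3 kcal/mol, and the isopropyl member, -40.3 kcal/mol, about the same.

The next question is how far the reaction has travelled at the saddle point. The bond orders are of Wiberg's kind, in the IAO basis, at B3LYP-D3(BJ)/def2-SVP. Here, the transition state is early in all four members. In the pair bonded through a carbon bearing one hydrogen, on average the two forming bonds stand at 31% of their change in bond order at the transition state of the isopropyl member, and on average the two forming bonds stand at 31% of their change in bond order at the transition state of the cyclopropyl member. In the pair bonded through a methylene carbon, on average the two forming bonds stand at 31% of their change in bond order at the transition state of the allyl member, and on average the two forming bonds stand at 32% of their change in bond order at the transition state of the (methoxycarbonyl)methyl member.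

What distances belong to these structures? The optimised geometries of the pair bonded through a carbon bearing one hydrogen have C9-C7 at 2.17 Å and N3-C8 at 2.40 Å at the transition state of the isopropyl member and C9-C7 at 2.17 Å and N3-C8 at 2.40 Å at the transition state of the cyclopropyl member. Those of the methylene pair have C9-C7 at 2.17 Å and N3-C8 at 2.39 Å at the transition state of the allyl member and C9-C7 at 2.15 Å and N3-C8 at 2.37 Å at the transition state of the (methoxycarbonyl)methyl member.

How evenly do the two forming bonds change? The calculation assigns a synchronicity of 0.80 at the transition state of the isopropyl member and a synchronicity of 0.80 at the transition state of the cyclopropyl member. For the methylene pair it assigns a synchronicity of 0.80 at the transition state of the allyl member and a synchronicity of 0.78 at the transition state of the (methoxycarbonyl)methyl member.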